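`Clc1cccc([N:1]=[N+:9]=[N-:7])c1.CO/[CH:8]=[CH:3]/[N+](=O)[O-]`

Two bonds have to be made, N1-C3 and N7-C8, and the reaction as drawn is `Clc1cccc([N:1]=[N+:9]=[N-:7])c1.CO/[CH:8]=[CH:3]/[N+](=O)[O-]>>CO[C@@H:8]1[N:7]=[N:9][N:1](c2cccc(Cl)c2)[C@H:3]1[N+](=O)[O-]`. As drawn, from left to right, this step is a 1,3-dipolar cycloaddition of an azide to an alkene. None is drawn as broken. N1-N9 drops to a single bond, and so does C3-C8.

In the azide, `Clc1cccc([N:1]=[N+:9]=[N-:7])c1`, N1 carries the chlorophenyl ring, N9 is the central nitrogen with a formal positive charge, and N7 is the terminal nitrogen with a formal negative charge. The chlorine is bonded to no reacting atom. In the alkene, `CO/[CH:8]=[CH:3]/[N+](=O)[O-]`, C8 carries the methoxy group and C3 carries the nitro group, and each of these two carbons bears one hydrogen.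

The product is drawn as `CO[C@@H:8]1[N:7]=[N:9][N:1](c2cccc(Cl)c2)[C@H:3]1[N+](=O)[O-]`. N1, N9, N7, C8 and C3 make up a five-membered ring in it. N1 is bonded to C3 and N7 to C8, so the nitrogen with the chlorophenyl ring ends up joined to the carbon with the nitro group. N9 bonds to neither carbon and stays between N1 and N7. C8 keeps its methoxy group, C3 keeps its nitro group, and both are drawn as stereocentres.

The path comes next. Throughout, unless the sentence names something else, read every energy as electronic energy at B3LYP-D3(BJ)/def2-SVP in the gas phase and every barrier as measured from the complex of the two partners. Further, by bond order is meant the Wiberg bond order in the IAO basis. How far apart do N1 and C3 stand, and N7 and C8, near the start of the stretch in which the bonds change? In the calculation, the point at 4% of the stretch of the path in which the bonds change has an electronic energy at B3LYP-D3(BJ)/def2-SVP in the gas phase of 11.6 kcal/mol above the complex of the two partners, with 2.46 Å for N1-C3 (bond order 0.05), 2.51 Å for N7-C8 (0.07).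

The atoms to keep in view at the saddle point are N1, C3, N7 and C8. Where does the transition state lie? Along the computed path, the transition state lies at 48% of the stretch of the path in which the bonds change. Judged by how far the bond changes have come, the transition state is early. The path has a single stage.

How high does the transition state stand? The optimised saddle point has a barrier of 23.8 kcal/mol above the complex of the two partners, in electronic energy at B3LYP-D3(BJ)/def2-SVP in the gas phase, and beside it stands a barrier of 27.5 kcal/mol above the complex of the two partners, in electronic energy at ωB97M-V/def2-TZVP//B3LYP-D3(BJ)/def2-SVP in the gas phase.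

On the descent from the saddle point, the bonds to look at are again N1-C3 and N7-C8. What lengths and bond orders do they have there? Here the point at 73% of the stretch of the path in which the bonds change has an electronic energy at B3LYP-D3(BJ)/def2-SVP in the gas phase of 14.6 kcal/mol above the complex of the two partners, with 1.83 Å for N1-C3 (bond order 0.68), 1.76 Å for N7-C8 (0.73). From the point at 73% of that stretch the energy has 30.5 kcal/mol yet to fall to the minimum at the product end of the path. The calculation gives a reaction energy of -15.9 kcal/mol between the minima at the two ends of the path, in electronic energy at B3LYP-D3(BJ)/def2-SVP in the gas phase.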